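`CN(C)C(=O)c1cc[c:6]([N:7]=[N+:5]=[N-:3])[n:4]c1`

This case concerns a substituted pyridine, and the drawn structures alone fix a good deal of it. The ring carries two groups: an azide group on C6, the carbon bonded directly to the ring nitrogen N4, and a dimethylamide group on the ring carbon across from C6. The dimethylamide group is attached to none of the reacting atoms. The azide chain runs from C6 through N7 and N5 to the terminal atom N3, with a formal positive charge drawn on N5 and a formal negative charge on N3. C6 is bonded to both N4 and N7, which places N3 and N4 at the two ends of one open chain of atoms.

The step as drawn is `CN(C)C(=O)c1cc[c:6]([N:7]=[N+:5]=[N-:3])[n:4]c1>>CN(C)C(=O)c1cc[c:6]2[n:7][n:5][n:3][n:4]2c1`.

As drawn, from left to right, this step is an azide-tetrazole ring closure.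

Reading the two sides against each other, N4-N3 forms, and it is the one new bond in the drawing. The product has a five-membered ring fused to the six-membered ring, and the formal charges of the reactant are gone. C6-N7 and N5-N3 belong to the open chain in the reactant and to the new ring in the product.

What the drawings leave open is the course of the step. How high is the barrier? Where on the path does the transition state lie? Does the path run in one stage or in more? These are matters for the calculation. In the account below, what follows is electronic energy at B3LYP-D3(BJ)/def2-SVP in the gas phase wherever nothing else is named, with each barrier counted from the minimum at the reactant end of the path. In the same account, the bond orders are of Wiberg's kind, in the IAO basis. The path is followed from the reactant end towards the product end, and places on it are given as shares of the stretch in which the bonds change.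

Attention goes to the distance between N4 and N3, the two atoms that the new bond must join. 24% into the stretch of the path in which the bonds change, the electronic energy at B3LYP-D3(BJ)/def2-SVP in the gas phase stands at 18.7 kcal/mol above the minimum at the reactant end of the path; N4-N3 is 2.22 Å long (bond order 0.22).

Where, then, does the transition state lie? The transition state comes at 48% of the stretch of the path in which the bonds change, and judged by how far the bond changes have come, the transition state is early.

How high does it stand? The calculation places it at a barrier of 20.7 kcal/mol in electronic energy above the minimum at the reactant end of the path at B3LYP-D3(BJ)/def2-SVP in the gas phase. Beside it stands a barrier of 20.3 kcal/mol in electronic energy above the minimum at the reactant end of the path at ωB97M-V/def2-TZVP//B3LYP-D3(BJ)/def2-SVP in the gas phase.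

Does the path pass through any further stage? The path runs in one stage.

On the product side of the saddle point, the same pair of atoms, N4 and N3, remains the place to look. 74% into the stretch of the path in which the bonds change, the electronic energy at B3LYP-D3(BJ)/def2-SVP in the gas phase stands at 16.7 kcal/mol above the minimum at the reactant end of the path; N4-N3 is 1.69 Å long (bond order 0.79). The point at 74% of that stretch is not the path's end: its energy stands 14.7 kcal/mol above the minimum at the product end of the path. For the whole step, the calculation gives a reaction energy in electronic energy between the minima at the two ends of the path at B3LYP-D3(BJ)/def2-SVP in the gas phase that comes to 2.0 kcal/mol. On the same geometries the more reliable ωB97M-V/def2-TZVP gives this step a reaction energy of -3.6 kcal/mol. In electronic energy the step is therefore downhill, not uphill.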